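The step as drawn is `C[N-:2][N+:6]#[C:8]C(F)(F)F.O=C[CH:5]=[CH2:4]>>C[N:2]1[N:6]=[C:8](C(F)(F)F)[CH2:4][C@@H:5]1C=O`. The nitrile imine `C[N-:2][N+:6]#[C:8]C(F)(F)F` is an open chain: a methyl group sits on N2, which carries the formal negative charge, and N2 is bonded to N6, which carries the formal positive charge and bears no group of its own. N6 is joined by a triple bond to C8, and C8 bears the trifluoromethyl group. The alkene `[CH2:4]=[CH:5]C=O` has three carbons and one oxygen. C4 is a methylene end with two hydrogens, and C5 bears one hydrogen and the formyl group. The carbon-oxygen double bond of that formyl group lies one carbon away from C5. Three of the four atoms at the reacting ends therefore carry a group beyond hydrogen: methyl on N2, trifluoromethyl on C8 and formyl on C5, while C4 carries hydrogens alone.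

As drawn, from left to right, this step is a 1,3-dipolar cycloaddition of a nitrile imine to an alkene.

The product `C[N:2]1[N:6]=[C:8](C(F)(F)F)[CH2:4][C@@H:5]1C=O` shows what has to change. Two bonds form. C8-C4 joins the carbon bearing the trifluoromethyl group to the methylene end, and N2-C5 joins the nitrogen bearing the methyl group to the carbon bearing the formyl group. No bond breaks. The C4-C5 double bond drops to a single bond. C8-N6 is a triple bond in the nitrile imine and a double bond in the product. N2-N6 is drawn as a single bond on both sides. The formal charges on N2 and N6 are gone from the product, and a ring closes through N2, N6, C8, C4 and C5. In that ring the methyl group stays on N2 and the trifluoromethyl group stays on C8. C4 is a methylene group between C8 and C5, and C5 is a stereocentre bearing one hydrogen and the formyl group, bonded to N2. The methyl, trifluoromethyl and formyl groups keep their own bonds as drawn. In the transition state of this step the formyl group's carbonyl is s-trans to the C4-C5 double bond, and at the saddle point the reacting atoms form a ring of five atoms.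

At B3LYP-D3(BJ)/def2-SVP in the gas phase: electronic energies, counted from the complex of the two partners; a bond's progress is the share made of its change in Wiberg bond order between the path's two ends. This step's barrier is 4.3 kcal/mol and its reaction energy -59.2 kcal/mol. At the saddle point C8-C4 measures 2.31 Å (bond order 0.25) and N2-C5 measures 2.56 Å (bond order 0.13). There the two forming bonds have come 18% of their way on the mean; in its class, 273 steps computed alike, the median is 23% and eight of ten lie between 19% and 26%: this step lies at the lower edge of that span, within a point of its end. Cut in two at their median reaction energy, -56.0 kcal/mol, these steps part so: the more downhill half has its saddle points at a median of 22%, the other half at 25%: in this class the bonds have come less far at the saddle points of the more downhill steps; this step is of the more downhill half. Three classes, computed alike and ordered by their median reaction energies, each with that median and, behind it, the median of how far the bonds have come at its saddle points: this step's own class, 273 steps: -56.0 kcal/mol, 23%; 37 steps of the kind a transfer of two hydrogens from formic acid to an imine, drawn as one step: -17.3 kcal/mol, 50%; 632 steps of the kind an electrocyclic ring opening of a cyclobutenone to a vinylketene: -1.5 kcal/mol, 59%. In this step's class the bonds have come within 4 points of the class's median in eight of ten or more of the steps: so much to allow for on a next step of the class; less far the more downhill that next step is.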